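Student: How high is the barrier when the amino group walks from one carbon to another in this molecule, and what does the transition state look like?

Tutor: Let us begin with what a forecaster could see, and what it could see nothing of. It had the two drawn structures, the list of bonds that change, and the name of the method. It had no energy, no length and no bond order from the calculation.

The reactant is `[H]/[N:2]=[C:5](/[CH:3]=[C:4](/C)O)[NH2:9]`. Read it atom by atom. C5 carries the amino nitrogen N9 and is doubly bonded to the imine nitrogen N2. C5 is also joined to C3, and C3 is doubly bonded to C4, the carbon that bears the methyl group and the hydroxyl group. The product is `C[C:4](O)([CH:3]=[C:5]=[NH:2])[NH2:9]`. There N9 sits on C4, which now has four single bonds: to the methyl group, to the hydroxyl group, to N9 and to C3. C3, C5 and N2 are drawn as a chain of two cumulated double bonds. The bookkeeping is short. C4-N9 forms. C5-N9 breaks. In the drawn structures C4-C3 drops to a single bond and C5-C3 rises to a double bond. The reacting atoms N9, C5, C3 and C4 form a ring of four atoms at the transition state.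

Now the reasoning from the structures alone. The forecaster reasoned that a nitrogen migrating across three atoms through so small a ring would have poor orbital overlap. It thought that the lone pair on N9 could not shuttle well, on the mistaken premise that the receiving carbon should be rich in electrons; that carbon is in fact the electron-poor end of its double bond. The forecaster argued that the conjugation of the chain would be given up on the way to the product, so that the step should cost energy. From the cyclic saddle point and the energy cost the forecaster inferred its value for the barrier. By the same reasoning the transition state was expected to look like the product. The forecaster concluded that the new bond should already be fairly short, and that the old bond should be stretched further than the new one. It pictured the nitrogen closer to its destination than to its origin.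

Now to the calculation, beginning with geometry. At the start N9 is bound to its carbon, with a C5-N9 distance of 1.38 Å at the reactant end of the path. The optimised saddle point has a C4-N9 distance of 1.96 Å at the transition state. The forecast of 1.90 Å for C4-N9 came out 0.06 Å too short, which counts as a hit. For scale, the finished bond shows a C4-N9 distance of 1.45 Å at the product end of the path. The other leg of the bridge comes next, and the same structure has a C5-N9 distance of 1.53 Å at the transition state. The forecast of 2.02 Å for C5-N9 came out 0.49 Å too long.

Lengths are one measure; bond orders are another. A word on definitions: the charges are IAO charges and the bond orders are of Wiberg's kind, in the IAO basis, at B3LYP-D3(BJ)/def2-SVP. Computed in this way, the ring contains C4-N9 with a bond order of 0.46 at the transition state and C5-N9 with a bond order of 0.86. The carbon chain shows C4-C3 with a bond order of 1.17 and C5-C3 with a bond order of 1.32, and next to it stands C5-N2 with a bond order of 1.72. Set against the two ends of the path, C4-N9 stands at 44% of its change in bond order, and C5-N9 stands at 26% of its change in bond order. As an overall measure, the two forming and breaking bonds have made 35% of their change in bond order on average. On where the saddle point lies, the blind forecast that the transition state would be late does not hold: the saddle point is early. About the course of the path the calculation adds that the path runs in two stages through a single transition state, with no minimum between them.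

The charges can be followed atom by atom as well. The receiving carbon goes from C4 with a charge of 0.21 e at the reactant end of the path to C4 with a charge of 0.39 e at the transition state. The migrating nitrogen goes from N9 with a charge of -0.50 e at the reactant end of the path to N9 with a charge of -0.43 e at the transition state.

That leaves the energies, which is where your question started. The convention comes before them: the level is ωB97M-V/def2-TZVP//B3LYP-D3(BJ)/def2-SVP in the gas phase and the energies are given in electronic energy, unless something else is named; a barrier is counted from the minimum at the reactant end of the path. From reactant to product the calculation finds a 19.3 kcal/mol reaction energy in electronic energy between the minima at the two ends of the path at ωB97M-V/def2-TZVP//B3LYP-D3(BJ)/def2-SVP in the gas phase. The climb to the four-membered ring is a barrier in electronic energy above the minimum at the reactant end of the path at ωB97M-V/def2-TZVP//B3LYP-D3(BJ)/def2-SVP in the gas phase that comes to 63.1 kcal/mol. Here the blind forecast of 52.0 kcal/mol for the barrier in electronic energy above the minimum at the reactant end of the path at ωB97M-V/def2-TZVP//B3LYP-D3(BJ)/def2-SVP in the gas phase came out 11.1 kcal/mol too low.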